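How does the ring of `C[C@@H:2]1[CH2:8][O:4][C:1]1=O` come apart into `CC=C=O` and `C=O`, and what happens to its bonds on the way?

Good question. Let us begin with what the drawing itself tells us. The ring has four atoms: C1, C2, C8 and O4. C1 carries a carbonyl oxygen outside the ring, so it is the carbonyl carbon of a cyclic ester, and O4 is the ring oxygen of that ester. C2 sits next to the carbonyl carbon and bears the methyl group and one hydrogen. C8 is a methylene carbon joined to C2 and O4, with only its two hydrogens besides.

Now compare the ring with the two products. C2-C8 breaks and O4-C1 breaks, so the ring opens across two opposite sides. C2-C1 rises to a double bond, which gives `CC=C=O`. C8-O4 rises to a double bond, which gives `C=O`.

What would one look for from these structures alone? The forecaster reasoned that the two fragments would be less stable than the cyclic ester, and that this would show in the barrier. The forecaster expected C2-C8 to stretch first because the electrons left on C2 would spread into the neighbouring carbonyl and the ring oxygen would stabilise the positive character building at C8. It reasoned that O4-C1 would lag as a strong ester bond and would release only once the ketene framework was largely formed. The forecaster concluded that the transition state would be central. It expected a single concerted stage through one transition state and no intermediate.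

Two conventions come before we walk the path. Energies are given in electronic energy at B3LYP-D3(BJ)/def2-SVP in the gas phase, unless something else is named, and a barrier is counted from the minimum at the reactant end of the path. By bond order is meant the Wiberg bond order in the IAO basis.

The two ring bonds are what to watch on the way up. 24% into the stretch of the path in which the bonds change, the electronic energy at B3LYP-D3(BJ)/def2-SVP in the gas phase stands at 31.1 kcal/mol above the minimum at the reactant end of the path; C2-C8 is 1.82 Å long (bond order 0.86), O4-C1 is 1.41 Å long (0.92).

Keep going to the top of the path. Where does it sit? The transition state lies at 66% of the stretch of the path in which the bonds change. The calculation finds a barrier in electronic energy above the minimum at the reactant end of the path at B3LYP-D3(BJ)/def2-SVP in the gas phase that comes to 56.5 kcal/mol, and beside it stands a barrier in electronic energy above the minimum at the reactant end of the path at ωB97M-V/def2-TZVP//B3LYP-D3(BJ)/def2-SVP in the gas phase that comes to 60.7 kcal/mol.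

On the height of the climb, the blind forecast of 55.0 kcal/mol for the barrier in electronic energy above the minimum at the reactant end of the path at B3LYP-D3(BJ)/def2-SVP in the gas phase lies 1.5 kcal/mol under the calculated value and counts as a hit.

The place of the saddle point comes next. The blind forecast that the transition state would be central does not hold: judged by how far the bond changes have come, the transition state is late.

How do the two ring bonds stand against each other at that point? At the transition state, C2-C8 and O4-C1 are about equally far along.

Now step over the top and look at the same two bonds again on the product side. 74% into the stretch of the path in which the bonds change, the electronic energy at B3LYP-D3(BJ)/def2-SVP in the gas phase stands at 55.2 kcal/mol above the minimum at the reactant end of the path; C2-C8 is 2.37 Å long (bond order 0.22), O4-C1 is 1.95 Å long (0.27).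

Each ring bond can also be placed on the stretch by its own progress. C2-C8 is half changed at 56% of the stretch of the path in which the bonds change, and O4-C1 is half changed at 59% of that stretch.

The blind forecast that C2-C8 would change before O4-C1 along the path stays open: the calculation does not settle it.

As for the shape of the whole path, the forecast that the path would run in one stage holds: the path runs in one stage.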